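The bonds that have to be made and broken go by the atom labels of the reaction as drawn: `C[N-:5][N+:6]#[C:1]C(F)(F)F.C1CC1[C:9]#[CH:4]>>C[n:5]1[n:6][c:1](C(F)(F)F)[cH:4][c:9]1C1CC1`. As drawn, from left to right, this step is a 1,3-dipolar cycloaddition of a nitrile imine to an alkyne.

Two new bonds have to be made: C1-C4 and N5-C9. Neither molecule loses an atom, and no pair of atoms bonded in the reactants comes apart. In `C[N-:5][N+:6]#[C:1]C(F)(F)F`, N5 carries a methyl group and a formal negative charge. N5 is singly bonded to N6, which carries a formal positive charge. N6 is triply bonded to C1, and C1 carries a trifluoromethyl group. The new bonds therefore end at the two outer atoms of the unit N5, N6, C1, with N6 between them. In `[CH:4]#[C:9]C1CC1`, C4 and C9 are joined by a triple bond. C4 is the terminal carbon and carries one hydrogen. C9 carries a cyclopropyl group, a three-membered carbon ring whose own bonds stand outside the change. The pairing as drawn joins C1, the carbon with the trifluoromethyl group, to the hydrogen-bearing C4, and joins N5, the methylated nitrogen, to C9. Three further bonds stand among the changes: C1-N6 and C4-C9 are drawn as triple bonds in the reactants, and N6-N5 as a single bond between formally charged atoms. What is new in the product, `C[n:5]1[n:6][c:1](C(F)(F)F)[cH:4][c:9]1C1CC1`, is a five-membered ring of N5, N6, C1, C4 and C9, closed by C1-C4 and N5-C9 and carrying no formal charge. In that ring N5 bears the methyl group, C1 the trifluoromethyl group, C4 its hydrogen and C9 the cyclopropyl group, while N6 bears no substituent.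

Counted from the separated molecules: electronic energies, gas phase, geometries from B3LYP-D3(BJ)/def2-SVP throughout. The barrier of this step: 10.1 kcal/mol at M06-2X/def2-TZVP; 8.2 kcal/mol at ωB97M-V/def2-TZVP; the move, -1.9 kcal/mol. For that change the class's median is -1.5 kcal/mol over 103 steps computed alike; eight of ten lie between -2.1 kcal/mol and -1.1 kcal/mol; this step lies inside that span. A next step of this class computed alike: its barrier at M06-2X/def2-TZVP plus the class's median, give or take 0.6 kcal/mol, is what to expect at ωB97M-V/def2-TZVP: it held in eight of ten or more of these steps. Tried on this step: 8.6 kcal/mol expected, 8.2 kcal/mol found at ωB97M-V/def2-TZVP: off by 0.4 kcal/mol, inside the allowance.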